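The question is where the transition state of the step `C/[N+:7]([O-:4])=[CH:9]/C1CC1.CCC[C:1]#[N:2]>>CCC[C:1]1=[N:2][C@H:9](C2CC2)[N:7](C)[O:4]1` lies on its path and how high the barrier is.

The answer starts at the reactant end of the path, with the structures as drawn. In `C/[N+:7]([O-:4])=[CH:9]/C1CC1`, N7 carries a methyl group and a formal positive charge, O4 is bonded to N7 and carries a formal negative charge, and N7 is joined to C9 by a double bond. C9 bears one hydrogen and a three-membered carbon ring. In `CCC[C:1]#[N:2]`, C1 carries a propyl chain and is joined to N2 by a triple bond.

The step drawn here, read from left to right, is a 1,3-dipolar cycloaddition of a nitrone to a cyano group.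

Reading across the arrow, two bonds form: C9-N2 and O4-C1. C9-N2 joins the carbon of the nitrone to the nitrogen of the cyano group, and O4-C1 joins the oxygen of the nitrone to the carbon of the cyano group. C9-N7 drops to a single bond, and N2-C1 drops from a triple to a double bond. N7-O4 is drawn as a single bond on both sides.

The product `CCC[C:1]1=[N:2][C@H:9](C2CC2)[N:7](C)[O:4]1` contains a five-membered ring. Going round it, one meets O4, C1, N2, C9 and N7, and then O4 again. The nitrone brings three of these atoms, O4, N7 and C9, and the cyano group brings two, C1 and N2. C1 keeps the propyl chain, C9 keeps the three-membered ring and N7 keeps the methyl group. The product carries no formal charge.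

For the energies, unless something else is named, barriers are counted from the complex of the two partners and given in electronic energy, in the gas phase, at B3LYP-D3(BJ)/def2-SVP. For the bonds, by bond order is meant the Wiberg bond order in the IAO basis, by charge the IAO charge.

The atoms to look at on the climb are C9 and N2, and O4 and C1: at 26% of the stretch of the path in which the bonds change, the electronic energy at B3LYP-D3(BJ)/def2-SVP in the gas phase is 14.5 kcal/mol above the complex of the two partners, with C9-N2 at 2.40 Å (bond order 0.10), O4-C1 at 2.20 Å (0.16).

Where does the transition state lie? The transition state is reached at 54% of the stretch of the path in which the bonds change. Judged by how far the bond changes have come, the transition state is early.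

How high is the barrier? The climb comes to a 21.4 kcal/mol barrier at B3LYP-D3(BJ)/def2-SVP in the gas phase, in electronic energy, above the complex of the two partners. Beside it stands a 22.0 kcal/mol barrier at ωB97M-V/def2-TZVP//B3LYP-D3(BJ)/def2-SVP in the gas phase, in electronic energy, above the complex of the two partners.

At the transition state the atoms to look at are again C9 and N2, and O4 and C1: at 54% of the stretch of the path in which the bonds change, the electronic energy at B3LYP-D3(BJ)/def2-SVP in the gas phase is 21.4 kcal/mol above the complex of the two partners, with C9-N2 at 2.07 Å (bond order 0.37), O4-C1 at 1.86 Å (0.45).

The path goes on beyond the point at 54% of that stretch: the energy there is still 35.0 kcal/mol above the minimum at the product end of the path. The whole step has a reaction energy of -13.6 kcal/mol at B3LYP-D3(BJ)/def2-SVP in the gas phase, in electronic energy, between the minima at the two ends of the path.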